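Bonds to make and break in `FC(F)(F)[C:8]([CH:9]=[CH2:1])=[CH2:2].FC[CH:3]=[O:5]>>FC[C@H:3]1[CH2:2][C:8](C(F)(F)F)=[CH:9][CH2:1][O:5]1`: C2-C3 forms, C1-O5 forms, and the drawing has no bond that breaks outright. Around them the drawn bonds shift. C3-O5 drops to a single bond, C2-C8 drops to a single bond, C9-C1 drops to a single bond, and C8-C9 rises to a double bond.

Reading the partners: `[CH2:1]=[CH:9][C:8](=[CH2:2])C(F)(F)F` is the diene, a chain of four carbons running C2, C8, C9, C1, with the trifluoromethyl group on C8. The other partner, `[O:5]=[CH:3]CF`, brings the carbon-oxygen double bond C3-O5, with a fluoromethyl group on C3. The diene's two ends, C2 and C1, get joined to C3 and O5, so a ring closes. In `FC[C@H:3]1[CH2:2][C:8](C(F)(F)F)=[CH:9][CH2:1][O:5]1` the six ring atoms run O5, C3, C2, C8, C9, C1, and the trifluoromethyl group stands on C8, at one end of the ring's double bond.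

As drawn, from left to right, this step is a hetero-Diels-Alder reaction of a diene with a heterodienophile.

The saddle point and the minima on both sides were optimised at B3LYP-D3(BJ)/def2-SVP in gas phase, and every other level in these notes is a single point on those same structures. At the saddle point the reacting atoms form a ring of six atoms, and the shape is exo. What I want to keep in my head: how high is this barrier at each level? How far apart do the levels put it, and in which direction? And what becomes of the reaction energy?

A convention before any values: unless something else is named, an energy here is an electronic energy at B3LYP-D3(BJ)/def2-SVP in the gas phase and a barrier is counted from the separated molecules.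

Begin with the same functional on two other basis sets. On the first of them, with B3LYP-D3(BJ)/def2-SVP as the reference, B3LYP-D3(BJ)/6-31G(d)//B3LYP-D3(BJ)/def2-SVP moves the barrier, counted from the separated molecules, by no more than 0.7 kcal/mol, in electronic energy in the gas phase: the two values count as about the same. On the second, with B3LYP-D3(BJ)/def2-SVP as the reference, B3LYP-D3(BJ)/def2-TZVP//B3LYP-D3(BJ)/def2-SVP gives a barrier, counted from the separated molecules, that is 4.3 kcal/mol higher, in electronic energy in the gas phase.

Then a different functional, again on two basis sets. On the first of these, with B3LYP-D3(BJ)/def2-SVP as the reference, M06-2X/6-311+G(d,p)//B3LYP-D3(BJ)/def2-SVP gives a barrier, counted from the separated molecules, that is 5.5 kcal/mol higher, in electronic energy in the gas phase. On the second, with B3LYP-D3(BJ)/def2-SVP as the reference, M06-2X/6-31G(d)//B3LYP-D3(BJ)/def2-SVP gives a barrier, counted from the separated molecules, that is 2.5 kcal/mol higher, in electronic energy in the gas phase.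

A third functional closes the list, on one basis set. There, with B3LYP-D3(BJ)/def2-SVP as the reference, ωB97X-D/def2-TZVP//B3LYP-D3(BJ)/def2-SVP gives a barrier, counted from the separated molecules, that is 7.7 kcal/mol higher, in electronic energy in the gas phase.

For the absolute values, with the reference level in front and the others in the same order, the barrier in electronic energy above the separated molecules in the gas phase, always with the saddle point and the minima on both sides as optimised at B3LYP-D3(BJ)/def2-SVP, comes to 17.1 kcal/mol at B3LYP-D3(BJ)/def2-SVP, 16.4 kcal/mol at B3LYP-D3(BJ)/6-31G(d), 21.4 kcal/mol at B3LYP-D3(BJ)/def2-TZVP, 22.6 kcal/mol at M06-2X/6-311+G(d,p), 19.6 kcal/mol at M06-2X/6-31G(d) and 24.8 kcal/mol at ωB97X-D/def2-TZVP.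

The product end of the path still needs a note, `FC[C@H]1CC(C(F)(F)F)=CCO1` against the two starting molecules. The reference level has a reaction energy of -33.5 kcal/mol at B3LYP-D3(BJ)/def2-SVP in the gas phase, in electronic energy, between the separate, relaxed molecules of the two sides. With the basis set swapped, the calculation has a reaction energy of -33.1 kcal/mol at B3LYP-D3(BJ)/6-31G(d)//B3LYP-D3(BJ)/def2-SVP in the gas phase, in electronic energy, between the separate, relaxed molecules of the two sides and a reaction energy of -26.1 kcal/mol at B3LYP-D3(BJ)/def2-TZVP//B3LYP-D3(BJ)/def2-SVP in the gas phase, in electronic energy, between the separate, relaxed molecules of the two sides. The second functional on its two basis sets comes with a reaction energy of -34.3 kcal/mol at M06-2X/6-311+G(d,p)//B3LYP-D3(BJ)/def2-SVP in the gas phase, in electronic energy, between the separate, relaxed molecules of the two sides and a reaction energy of -39.2 kcal/mol at M06-2X/6-31G(d)//B3LYP-D3(BJ)/def2-SVP in the gas phase, in electronic energy, between the separate, relaxed molecules of the two sides. The third functional closes my list with a reaction energy of -32.1 kcal/mol at ωB97X-D/def2-TZVP//B3LYP-D3(BJ)/def2-SVP in the gas phase, in electronic energy, between the separate, relaxed molecules of the two sides.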